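Before any energy, what does the drawing itself settle? The isopropoxy member is `CC(C)O[c:13]1[cH:9][cH:5][c:7]([O:11][CH2:4][CH:12]=[CH2:3])[cH:6][cH:1]1>>CC(C)O[C:13]1=[CH:9][C@H:5]([CH2:3][CH:12]=[CH2:4])[C:7](=[O:11])[CH:6]=[CH:1]1`, and the phenyl member is `c1ccc(-[c:13]2[cH:9][cH:5][c:7]([O:11][CH2:4][CH:12]=[CH2:3])[cH:6][cH:1]2)cc1>>c1ccc([C:13]2=[CH:9][C@@H:5]([CH2:3][CH:12]=[CH2:4])[C:7](=[O:11])[CH:6]=[CH:1]2)cc1`. In both, C5 is a ring carbon next to C7, and C7 bears O11, which carries the allyl chain through C4. C5-C3 forms and O11-C4 breaks. The varied group stands on none of these atoms and next to none of them: it sits on C13, opposite C7 in the ring and separated from C5 by C9. The isopropoxy group is joined to C13 through oxygen, the phenyl ring through carbon.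

What could a group placed there do to the barrier? The forecaster reasoned that neither group would touch the bonds that change. It argued that any effect would have to travel through the ring. It expected a strong donor like isopropoxy to lower the cost of disrupting the ring and of pushing electrons toward C5-C3. It judged the phenyl ring a weaker donor whose conjugation with C9-C13 should be a smaller effect. The forecaster concluded that the isopropoxy member would have the lower barrier by a stated margin.

Unless something else is named, barriers are counted from the reactant at its lowest located minimum and given in electronic energy, in the gas phase, at ωB97M-V/def2-TZVP//B3LYP-D3(BJ)/def2-SVP. The blind forecast that the isopropoxy member would have the lower barrier holds: the barrier in electronic energy above the reactant at its lowest located minimum at ωB97M-V/def2-TZVP//B3LYP-D3(BJ)/def2-SVP in the gas phase for the phenyl member, 40.5 kcal/mol, is higher than that for the isopropoxy member, 38.9 kcal/mol. On the size of the gap, the blind forecast of 1.5 kcal/mol for the gap by which the isopropoxy member would lie below the other, both barriers taken in electronic energy above the reactant at its lowest located minimum at ωB97M-V/def2-TZVP//B3LYP-D3(BJ)/def2-SVP in the gas phase, came out 0.1 kcal/mol too small, which counts as a hit. What exactly separates the two members? The barrier in electronic energy above the reactant at its lowest located minimum at ωB97M-V/def2-TZVP//B3LYP-D3(BJ)/def2-SVP in the gas phase of the isopropoxy member lies 1.6 kcal/mol below that of the phenyl member.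

What has to be known next is what each transition state looks like, bond by bond. To ask how far a bond has changed, a measure is needed: by bond order is meant the Wiberg bond order in the IAO basis, at B3LYP-D3(BJ)/def2-SVP. The ring carbon that takes a new bond is C5, and the varied group sits on that ring. C5-C3 is the bond to ask about, then O11-C4. At the transition state of the isopropoxy member, C5-C3 is less advanced than O11-C4. With the phenyl ring on C13, O11-C4 is further along than C5-C3 at the transition state of the phenyl member. How far have these bonds come, member against member? The two members are about the same in the mean share of their change in bond order that the two forming and breaking bonds have made, the share of its change in bond order that C5-C3 has made, the share of its change in bond order that O11-C4 has made and the synchronicity, all at the transition state. And where on the path does the saddle point lie? The transition state is central in both members.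

Where does the step end? The reaction energy in electronic energy between the reactant and the product, each at its lowest located minimum at ωB97M-V/def2-TZVP//B3LYP-D3(BJ)/def2-SVP in the gas phase for the phenyl member, 9.4 kcal/mol, is higher than that for the isopropoxy member, 6.1 kcal/mol. One question remains: what do the barriers look like at the level used for the geometries? The barrier in electronic energy above the reactant at its lowest located minimum at B3LYP-D3(BJ)/def2-SVP in the gas phase for the isopropoxy member, 32.9 kcal/mol, is lower than that for the phenyl member, 34.5 kcal/mol.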